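Let us begin with the bonds, and you can trace them on the labelled reaction `CO[C:6](=[CH2:8])[O:1][CH2:4]/[CH:3]=[CH:2]/Br>>CO[C:6]([CH2:8][C@H:2](Br)[CH:3]=[CH2:4])=[O:1]`. One bond has to be made: C8-C2 forms, joining the methylene end of the ketene acetal unit to the carbon that bears bromine. One bond has to be given up: O1-C4 breaks, which frees the allyl carbon from its oxygen. What happens to the bonds in between? Read them off the drawing. C6-O1 rises to a double bond and becomes the carbonyl of the methyl ester. C4-C3 rises to a double bond and becomes the vinyl group of the product. C8-C6 drops to a single bond, and C3-C2 drops to a single bond as well. You start from `[CH2:8]=[C:6](OC)[O:1][CH2:4]/[CH:3]=[CH:2]/Br` and you finish at `[CH2:4]=[CH:3][C@@H:2](Br)[CH2:8][C:6](=[O:1])OC`, with C2 now a stereocentre carrying bromine, the vinyl group and the new methylene link.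

How are the reacting atoms arranged at the saddle point? They form a ring of six atoms, O1, C6, C8, C2, C3 and C4, and the optimised saddle point has the boat shape. That saddle point and the minima on both sides of it were optimised at B3LYP-D3(BJ)/def2-SVP in the gas phase; every other level you will meet here is a single point on those same structures.

Now the questions you need to carry with you. How high is the barrier of this step? What number does each of the other levels give for it? What does each give for the reaction energy?

Before any energy, one convention: what follows is electronic energy at B3LYP-D3(BJ)/def2-SVP in the gas phase wherever nothing else is named, with each barrier counted from the reactant at its lowest located minimum.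

Take the geometry's own level to open the series, where the climb to the boat comes out as a barrier in electronic energy above the reactant at its lowest located minimum at B3LYP-D3(BJ)/def2-SVP in the gas phase that comes to 23.0 kcal/mol. Next in the series you find a barrier in electronic energy above the reactant at its lowest located minimum at M06-2X/6-31G(d)//B3LYP-D3(BJ)/def2-SVP in the gas phase that comes to 29.9 kcal/mol. Keep that name and change the basis set, and you read a barrier in electronic energy above the reactant at its lowest located minimum at M06-2X/def2-TZVP//B3LYP-D3(BJ)/def2-SVP in the gas phase that comes to 29.9 kcal/mol. The remaining level yields a barrier in electronic energy above the reactant at its lowest located minimum at ωB97M-V/def2-TZVP//B3LYP-D3(BJ)/def2-SVP in the gas phase that comes to 28.5 kcal/mol.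

What about the two ends of the step? For the geometry's own level the calculation finds a reaction energy in electronic energy between the separate, relaxed molecules of the two sides at B3LYP-D3(BJ)/def2-SVP in the gas phase that comes to -36.7 kcal/mol. Then you have a reaction energy in electronic energy between the separate, relaxed molecules of the two sides at M06-2X/6-31G(d)//B3LYP-D3(BJ)/def2-SVP in the gas phase that comes to -35.7 kcal/mol. After it stands a reaction energy in electronic energy between the separate, relaxed molecules of the two sides at M06-2X/def2-TZVP//B3LYP-D3(BJ)/def2-SVP in the gas phase that comes to -34.4 kcal/mol. The series closes with a reaction energy in electronic energy between the separate, relaxed molecules of the two sides at ωB97M-V/def2-TZVP//B3LYP-D3(BJ)/def2-SVP in the gas phase that comes to -37.6 kcal/mol.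

Now the shifts of the barrier, in the same order of levels. Set against B3LYP-D3(BJ)/def2-SVP, M06-2X/6-31G(d)//B3LYP-D3(BJ)/def2-SVP raises the barrier, counted from the reactant at its lowest located minimum, by 6.9 kcal/mol, both in electronic energy in the gas phase. Set against B3LYP-D3(BJ)/def2-SVP, M06-2X/def2-TZVP//B3LYP-D3(BJ)/def2-SVP raises the barrier, counted from the reactant at its lowest located minimum, by 6.9 kcal/mol, both in electronic energy in the gas phase. Set against B3LYP-D3(BJ)/def2-SVP, ωB97M-V/def2-TZVP//B3LYP-D3(BJ)/def2-SVP raises the barrier, counted from the reactant at its lowest located minimum, by 5.5 kcal/mol, both in electronic energy in the gas phase.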